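Let us put the two molecules on the board, `C[N+:1](C)([O-:9])[CH2:6]/[CH:2]=[CH:5]/c1cccc(F)c1` for the 3-fluorophenyl member and `C[N+:1](C)([O-:9])[CH2:6]/[CH:2]=[CH:5]/c1ccc(Br)cc1` for the 4-bromophenyl member. In each of them N1 carries the oxide oxygen O9, two methyl groups and the methylene carbon C6. C6 is joined to C2, C2 is double-bonded to C5, and the aryl ring sits on C5. Reading across the arrow, C5-O9 forms and C6-N1 breaks. C2-C6 rises to a double bond and C5-C2 drops to a single bond. We end at `C=C[C@@H](ON(C)C)c1cccc(F)c1` and `C=C[C@H](ON(C)C)c1ccc(Br)cc1`.

Now the one change. The group on C5 has a fluorine at the meta position of the ring in one member and a bromine at the para position in the other. Neither halogen stands on a reacting atom or next to one; each sits further off, on the ring attached to C5.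

The forecaster reasoned that both halogens would act at a distance through the ring. It expected a para bromine to mildly stabilise a developing benzylic centre through its lone pairs and its polarisability. The forecaster thought that a meta fluorine would act only inductively. These opposing effects should be weak and should largely cancel. The forecaster concluded that the two barriers would come out about the same.

Barriers are counted from the reactant at its lowest located minimum; unless something else is named they are given in electronic energy, in the gas phase, at ωB97M-V/def2-TZVP//B3LYP-D3(BJ)/def2-SVP. The blind forecast that the two barriers would come out about the same does not hold: the barrier in electronic energy above the reactant at its lowest located minimum at ωB97M-V/def2-TZVP//B3LYP-D3(BJ)/def2-SVP in the gas phase for the 4-bromophenyl member, 22.1 kcal/mol, is higher than that for the 3-fluorophenyl member, 20.4 kcal/mol. On the gap itself, the blind forecast of 0.4 kcal/mol for the gap between the two barriers in electronic energy above the reactant at its lowest located minimum at ωB97M-V/def2-TZVP//B3LYP-D3(BJ)/def2-SVP in the gas phase came out 1.3 kcal/mol too small. Going from the 3-fluorophenyl member to the 4-bromophenyl member, the barrier in electronic energy above the reactant at its lowest located minimum at ωB97M-V/def2-TZVP//B3LYP-D3(BJ)/def2-SVP in the gas phase of the 4-bromophenyl member lies 1.7 kcal/mol above that of the 3-fluorophenyl member.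

Next we look at the transition state of each member. The bond orders are of Wiberg's kind, in the IAO basis, at B3LYP-D3(BJ)/def2-SVP. We ask about C5-O9, on the carbon that bears the ring, and then about C6-N1. The two members are about the same in the C5-O9 distance, the C6-N1 distance, the mean share of their change in bond order that the two forming and breaking bonds have made and the synchronicity, all at the transition state. Within each member we can then compare the two bonds. C6-N1 is further along than C5-O9 at the transition state of the 3-fluorophenyl member, and at the transition state of the 4-bromophenyl member, C6-N1 is further along than C5-O9. As for the place of this point on the path, the transition state is central in both members.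

We move along to where the step ends. There, the reaction energy in electronic energy between the separate, relaxed molecules of the two sides at ωB97M-V/def2-TZVP//B3LYP-D3(BJ)/def2-SVP in the gas phase for the 3-fluorophenyl member, -11.4 kcal/mol, is lower than that for the 4-bromophenyl member, -9.5 kcal/mol. Finally, we return to the barriers and look at them at the level of the geometries, where the barrier in electronic energy above the reactant at its lowest located minimum at B3LYP-D3(BJ)/def2-SVP in the gas phase for the 3-fluorophenyl member, 9.2 kcal/mol, is lower than that for the 4-bromophenyl member, 10.3 kcal/mol.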